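Student: How do I estimate the barrier and the saddle-point geometry when a nitrile takes a formyl group away from an amide nitrogen?

Here is the problem as it is set. Consider the reaction `C[C:7]#[N:3].O=[CH:2][NH:4]O>>C/[C:7](=[N:3]/[CH:2]=O)[NH:4]O`. Find the barrier and the lengths of the two forming bonds and the breaking bond at the transition state. On the convention for the answer: the level is B3LYP-D3/TZVP in the gas phase and the energies are given in electronic energy, unless something else is named; a barrier is counted from the separate reactants, each as the data set optimised it on its own. Bond orders and charges are ours, at B3LYP-D3(BJ)/def2-SVP on the geometries of the RGD1 data set; the energies are that set's own, at B3LYP-D3/TZVP; the set assigned the saddle point to this reaction with a trained classifier, and it reports no path followed from it at a DFT level.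

Begin with the drawn structures. The reactant `C[C:7]#[N:3]` has a methyl group on C7, and C7 is triply bonded to N3. The reactant `O=[CH:2][NH:4]O` has a formyl carbon, C2, bonded to N4, and N4 also bears a hydrogen and a hydroxyl group. In the product `C/[C:7](=[N:3]/[CH:2]=O)[NH:4]O` the formyl group stands on N3, while N4 with its hydroxyl group stands on C7. Two bonds are new: C7-N4 forms and N3-C2 forms. One is lost: N4-C2 breaks. The bond C7-N3 drops to a double bond. No hydrogen changes its place. The four reacting atoms are C7, N3, C2 and N4, so the saddle point has to hold them in a ring of four atoms.

Next, how high is the climb? The forecaster reasoned that an uncatalysed exchange inside a four-membered ring would be demanding, since the nitrile carbon would have to bend away from linearity. It reasoned further that the amide bond to be broken should be stabilised by delocalisation of the N4 lone pair into the carbonyl group, which would add to the cost. The hydroxyl group on N4 was thought to weaken that nitrogen as a nucleophile. The forecaster judged the exchange to be roughly neutral in energy, and it expected this to keep the barrier a little under the usual value for such four-centre additions. The calculation gives a barrier in electronic energy at B3LYP-D3/TZVP in the gas phase (above the separate reactants, each as the data set optimised it on its own) that comes to 48.4 kcal/mol. On the barrier: the blind forecast of 47.0 kcal/mol for the barrier in electronic energy at B3LYP-D3/TZVP in the gas phase (above the separate reactants, each as the data set optimised it on its own) lies 1.4 kcal/mol under the calculated value and counts as a hit. For the balance between the two sides the calculation gives a reaction energy of -10.2 kcal/mol in electronic energy at B3LYP-D3/TZVP in the gas phase (between the molecules of the two sides, each as the data set optimised it on its own). At this level, and counted from the separate reactants, the exchange is more downhill than the forecaster's guess of roughly neutral. For the way back the calculation gives a reverse barrier of 58.6 kcal/mol in electronic energy at B3LYP-D3/TZVP in the gas phase (above the product as the data set optimised it on its own).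

Now the geometry. The forecaster pictured N4 as the nucleophile attacking C7, and it expected this contact to be the closer of the two new ones. The bond from N3 to C2 should, in the forecaster's view, be comparatively long at the saddle point. The calculated saddle point shows 1.80 Å for C7-N4 and 1.94 Å for N3-C2 and 1.60 Å for N4-C2 at the transition state. On the contact at the nitrile carbon: the forecast of 1.68 Å for C7-N4 is 0.12 Å shorter than the calculated value and counts as a hit. On the contact at the formyl carbon: the forecast of 1.95 Å for N3-C2 is 0.01 Å longer than the calculated value and counts as a hit.

How far has each bond changed at that point? A word on the measures: charges are IAO charges and bond orders are Wiberg bond orders in the IAO basis, at B3LYP-D3(BJ)/def2-SVP on the data set's geometries. For the two new bonds, C7-N4 stands at 43% of its change in bond order at the transition state, and N3-C2 stands at 34% of its change in bond order. For the amide bond, N4-C2 stands at 40% of its change in bond order. The former triple bond shows a C7-N3 bond order of 2.27. As a whole, on average the three forming and breaking bonds stand at 39% of their change in bond order, and this is an early transition state.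

In short: a barrier of 48.4 kcal/mol in electronic energy at B3LYP-D3/TZVP in the gas phase (above the separate reactants, each as the data set optimised it on its own); C7-N4 at 1.80 Å and N3-C2 at 1.94 Å and N4-C2 at 1.60 Å at the transition state.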